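Here is your molecule: `c1cnc(C)n1CC[C@:1](C(=O)N)(c1ccccc1)[CH:2]1[CH2:7][CH2:4][CH2:5][CH2:6][CH2:3]1`. Both energies and geometries were computed with a neural network potential, OrbMol v2. Start at the imidazole ring with its methyl group and leave through the ring nitrogen that carries the side chain. A chain of methylene groups takes you to C1, a quaternary carbon holding a primary amide, a phenyl ring and C2. C2 belongs to a cyclohexane ring, and you walk round it as C2-C7-C4-C5-C6-C3, then back to C2. Every ring carbon apart from C2 is a bare methylene, and all the substituents hang from that one ring atom. What moves here? The step is a cyclohexane ring passing out of its chair. The drawing leaves open how the ring is folded and where C1 stands on it. Where does C1 stand? C1 on C2 is equatorial in the starting chair. And the folding? A chair lies at the start and a twist-boat at the end. How deep is the pucker along the way? The total pucker of the ring reads 0.59 Å at the top of the barrier, against 0.58 Å in the chair and 0.80 Å in the twist-boat. The potential was built to copy ωB97M-V/def2-TZVPD. Now, how far does the ring climb? Gas-phase electronic energy is meant, measured from the starting minimum. The ring makes a climb of 10.6 kcal/mol to the saddle point. The path began from one initial conformer. Counted from the start, the final form is 4.8 kcal/mol higher. The ring then has a return barrier of 5.8 kcal/mol. This is the first leg of a ring inversion; the way on to the other chair was not computed.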